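A: Look at `CC/[C:9](=[N:8]\CC(=O)OC)[N:5](C)[C:6](C)=O` as drawn: N5 carries a methyl group and an acetyl group, C9 carries an ethyl group, and N8, double-bonded to C9, carries a (methoxycarbonyl)methyl group. In `CC/[C:9](=[N:8]\COC(C)=O)[N:5](C)[C:6](C)=O` an acetoxymethyl group stands on N8 and everything else is as before.

B: Which bonds change?

A: The acetyl carbon C6 moves across: C6-N8 forms and C6-N5 breaks. N5-C9 rises to a double bond, and C9-N8 drops to a single bond. That gives `CC/[C:9](=[N:5]\C)[N:8](CC(=O)OC)[C:6](C)=O`, where N8 carries both the acetyl group and its (methoxycarbonyl)methyl group.

B: Where does the varied group sit relative to all this?

A: On N8, an atom that gains a bond. Both groups present a methylene to N8. Beyond that methylene comes the ester carbon in the (methoxycarbonyl)methyl group and an oxygen in the acetoxymethyl group.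

B: What would a forecaster reading only the structures have said?

A: The forecaster reasoned that the barrier would depend on how available the N8 lone pair was. It reasoned that the ester would pull on N8 only through a carbon-carbon bond, in attenuated form. The forecaster expected the oxygen of the acetoxymethyl group to drain density from N8 and to tie up the lone pair as well. The forecaster thought that N8 would then be a poorer nucleophile in the acetoxymethyl member. The forecaster expected the (methoxycarbonyl)methyl member to have the lower barrier, and it guessed a definite gap between the two.

B: And the barriers?

A: Unless the sentence names something else, read every energy as electronic energy at ωB97M-V/def2-TZVP on geometries from B3LYP-D3(BJ)/def2-SVP in the gas phase and every barrier as measured from the reactant at its lowest located minimum. The blind forecast that the (methoxycarbonyl)methyl member would have the lower barrier does not hold: the barrier in electronic energy above the reactant at its lowest located minimum at ωB97M-V/def2-TZVP//B3LYP-D3(BJ)/def2-SVP in the gas phase for the acetoxymethyl member, 28.4 kcal/mol, is lower than that for the (methoxycarbonyl)methyl member, 30.7 kcal/mol.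

B: The size of the gap?

A: The blind forecast of 1.5 kcal/mol for the gap by which the (methoxycarbonyl)methyl member would lie below the other, both barriers taken in electronic energy above the reactant at its lowest located minimum at ωB97M-V/def2-TZVP//B3LYP-D3(BJ)/def2-SVP in the gas phase, came out 3.8 kcal/mol too large. Member to member in the calculation, the barrier in electronic energy above the reactant at its lowest located minimum at ωB97M-V/def2-TZVP//B3LYP-D3(BJ)/def2-SVP in the gas phase of the acetoxymethyl member lies 2.3 kcal/mol below that of the (methoxycarbonyl)methyl member.

B: Start at N8, the atom that carries the group. How far has C6-N8 come at the transition state, and then C6-N5?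

A: The bond orders are of Wiberg's kind, in the IAO basis, at B3LYP-D3(BJ)/def2-SVP. The two members are about the same in the mean share of their change in bond order that the two forming and breaking bonds have made, the share of its change in bond order that C6-N8 has made, the share of its change in bond order that C6-N5 has made and the synchronicity, all at the transition state.

B: Where does the saddle point stand on the path?

A: The transition state is central in both members.

B: And where does the step end?

A: The reaction energy in electronic energy between the reactant and the product, each at its lowest located minimum at ωB97M-V/def2-TZVP//B3LYP-D3(BJ)/def2-SVP in the gas phase for the acetoxymethyl member, 0.0 kcal/mol, is higher than that for the (methoxycarbonyl)methyl member, -1.3 kcal/mol.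

B: One last look: what are the barriers at the level used for the geometries?

A: The barrier in electronic energy above the reactant at its lowest located minimum at B3LYP-D3(BJ)/def2-SVP in the gas phase for the (methoxycarbonyl)methyl member, 29.6 kcal/mol, is higher than that for the acetoxymethyl member, 27.6 kcal/mol.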